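`C[C:6](C)=[CH:7]O.[H]/N=[CH:8]/[NH2:4]`

Two methyl groups sit on C6, and a hydroxyl group and one hydrogen sit on C7, the two ends of the carbon-carbon double bond in the left-hand molecule of this reaction: `C[C:6](C)=[CH:7]O.[H]/N=[CH:8]/[NH2:4]>>[H]/N=[CH:8]/[CH:7](O)[C:6](C)(C)[NH2:4]`. In this step a carbon-carbon bond forms, a carbon-nitrogen bond forms, a carbon-nitrogen bond breaks and a carbon-carbon double bond becomes a single bond; the steps of its class, steps that start from two molecules, taken from a public data set and computed anew, all share this pattern of bonds between the same elements. For the class it counts which bonds change and which of them share an atom, nothing else in the molecules; no member has more than 10 non-hydrogen atoms. The left-hand molecule, `C[C:6](C)=[CH:7]O`, is an enol, with its hydroxyl group directly on the double bond. Its partner, `[H]/N=[CH:8]/[NH2:4]`, is formamidine: C8 carries one hydrogen, a double bond to an imine nitrogen that has its own hydrogen, and a single bond to N4, the nitrogen of an amino group. C8 and N4 are the two neighbouring atoms of the amidine that react, and C6 and C7 are the two neighbouring atoms of the enol. Two bonds form and one breaks: C7-C8 and C6-N4 form, N4-C8 breaks, and C6-C7 drops to a single bond. At the saddle point the reacting atoms C6, C7, C8 and N4 form a ring of four atoms. What is new in the product, `[H]/N=[CH:8]/[CH:7](O)[C:6](C)(C)[NH2:4]`, is a chain in which C6 bears the amino group next to its two methyl groups, C7 bears C8 next to its hydroxyl group, and C8 is an imine carbon bonded to carbon in place of nitrogen. Counted from the separated molecules: electronic energies, gas phase, geometries from B3LYP-D3(BJ)/def2-SVP throughout. Between B3LYP-D3(BJ)/def2-SVP and ωB97M-V/def2-TZVP this step's barrier moves by +5.4 kcal/mol: from 44.7 kcal/mol to 50.1 kcal/mol. That move has a median of +3.7 kcal/mol in its class (217 steps computed alike) and runs from +2.1 kcal/mol to +5.5 kcal/mol in eight of ten: this step lies inside that span. For a next step of this class computed alike, add the class's median to its barrier at B3LYP-D3(BJ)/def2-SVP and allow 1.8 kcal/mol either way for the barrier at ωB97M-V/def2-TZVP: of the steps counted, eight of ten or more bear that out. With nothing added this step's barriers at B3LYP-D3(BJ)/def2-SVP and at ωB97M-V/def2-TZVP lie 5.4 kcal/mol apart; the sum with the median, 48.4 kcal/mol, is 1.7 kcal/mol off, within the allowance. This step is itself among the 217 steps counted.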